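I start with what the forecaster had in hand. It saw the structures, the bonds that change, the level and the medium. It saw no energy, no length and no bond order from the calculation. Here is the reaction as it stood before that reader: `C[C:4](=[O:6])/[CH:9]=[CH:8]/Cl.C[CH:5]=[CH2:3]>>C[C:4]1=[CH:9][C@H:8](Cl)[C@H:5](C)[CH2:3][O:6]1`. As drawn, from left to right, this step is a hetero-Diels-Alder reaction of a heterodiene with an alkene. Partner A is `C[C:4](=[O:6])/[CH:9]=[CH:8]/Cl`, which bears C4, O6, C8 and C9, and partner B is `[CH2:3]=[CH:5]C`, which bears C3 and C5.

I read the drawing first. C8 carries the chlorine. C4 carries a methyl group and the oxygen O6. C9 sits between C4 and C8. On the other molecule, C5 carries the methyl group and C3 is the methylene end. Two bonds form, C8-C5 and O6-C3. That closes a six-membered ring with O6 in it. C4-O6 drops to a single bond. C8-C9 drops to a single bond too. C9-C4 rises to a double bond. C5-C3 drops to a single bond. I am sure of the connectivity now, and I can follow the reasoning.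

The forecaster reasoned that partner A would be electron-poor. It thought the carbonyl and the chlorine would pull density out of the conjugated system. It concluded that C8 would be the most electrophilic site. The forecaster judged partner B to be only weakly electron-rich. The forecaster reasoned that the electronic match would be imperfect, because the more nucleophilic end C3 would bond to oxygen. The forecaster expected no strong charge transfer and no very low barrier. It put a figure on that barrier, counted from the complex of the two partners.

The lengths came next in its reasoning. The forecaster thought oxygen would be the poorer partner for bonding at this stage. It reasoned that the ring closure at that end would be less driven. The forecaster expected O6-C3 to stay longer than C8-C5 at the transition state. It gave each of the two a length. The forecaster expected moderate bond advancement and a central transition state.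

Now I open the calculation, and I take the geometry before anything else. The saddle point has a single imaginary frequency of 535i cm-1. Of the stretching of the two forming bonds in the imaginary mode, C8-C5 makes up 61%. I look at the carbon-carbon contact now. The optimised structure has C8-C5 measuring 2.08 Å at the transition state. The forecast of 2.15 Å for C8-C5 turned out 0.07 Å too long, which counts as a hit. The other new bond comes next, with O6-C3 measuring 2.05 Å. The forecast of 2.40 Å for O6-C3 turned out 0.35 Å too long.

Distances are one thing. I want the electrons too. By bond order is meant the Wiberg bond order in the IAO basis, by charge the IAO charge, at B3LYP-D3(BJ)/def2-SVP. The new bonds stand at a bond order of 0.45 for C8-C5 at the transition state and a bond order of 0.36 for O6-C3. The framework of partner A shows a bond order of 1.36 for C9-C4 and a bond order of 1.37 for C8-C9. Its carbonyl and the alkene of partner B come to a bond order of 1.46 for C4-O6 and a bond order of 1.44 for C5-C3.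

How far have the new bonds come? C8-C5 has made 45% of its change in bond order. O6-C3 has made 38% of its change in bond order. The two forming bonds have made 42% of their change in bond order on average. That brings me to the place of the saddle point on the path. The blind forecast that the transition state would be central holds: the transition state is central. Along the path the bonds change in one stage.

Energies are what remain. The level is ωB97M-V/def2-TZVP//B3LYP-D3(BJ)/def2-SVP in the gas phase, the energies are given in electronic energy and a barrier is counted from the complex of the two partners, unless something else is named. I settle the two ends of the path before the climb between them. The step carries a reaction energy that comes to -27.1 kcal/mol in electronic energy between the minima at the two ends of the path at ωB97M-V/def2-TZVP//B3LYP-D3(BJ)/def2-SVP in the gas phase.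

Which pair of frontier orbitals talks across the gap? The gap from the HOMO of partner B to the LUMO of partner A at B3LYP-D3(BJ)/def2-SVP, 5.1 eV, is smaller than the gap from the HOMO of partner A to the LUMO of partner B at B3LYP-D3(BJ)/def2-SVP, 7.5 eV. What does bending each partner cost? The electronic distortion energy of partner A at B3LYP-D3(BJ)/def2-SVP in the gas phase, 18.8 kcal/mol, is larger than that of partner B, 11.4 kcal/mol. I set the attraction between the bent partners beside those two costs. The 18.8 kcal/mol of electronic energy to distort partner A, the 11.4 kcal/mol of electronic energy to distort partner B and the electronic interaction energy of -10.8 kcal/mol between them add up to the barrier of 19.4 kcal/mol in electronic energy above the separated molecules at B3LYP-D3(BJ)/def2-SVP in the gas phase.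

One question is left. How high is the climb from the complex? The calculation arrives at a barrier that comes to 29.9 kcal/mol in electronic energy above the complex of the two partners at ωB97M-V/def2-TZVP//B3LYP-D3(BJ)/def2-SVP in the gas phase. The blind forecast of 27.0 kcal/mol for the barrier in electronic energy above the complex of the two partners at ωB97M-V/def2-TZVP//B3LYP-D3(BJ)/def2-SVP in the gas phase turned out 2.9 kcal/mol too low.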